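`c1ccc([C:3]#[N+:8][S-:9])cc1.c1ccc(C[C:6]#[CH:1])nc1>>c1ccc(-[c:3]2[n:8][s:9][cH:1][c:6]2Cc2ccccn2)cc1`

`c1ccc([C:3]#[N+:8][S-:9])cc1.COC(=O)CC[C:6]#[CH:1]>>COC(=O)CC[c:6]1[c:3](-c2ccccc2)[n:8][s:9][cH:1]1`

Each of the two reactions drawn here, read from left to right, is a 1,3-dipolar cycloaddition of a nitrile sulfide to an alkyne.

The 2-pyridyl member and the (methoxycarbonyl)methyl member differ in one place: the group on the methylene carbon of the alkyne. In the 2-pyridyl member, that carbon carries a pyridine ring, joined through the ring carbon next to the ring nitrogen. In the (methoxycarbonyl)methyl member, it carries a second methylene carbon, and this bears a methyl ester. Everything else in the drawings is the same. The nitrile sulfide has a phenyl ring on C3, a triple bond from C3 to N8, and S9 on N8, with a positive formal charge on N8 and a negative one on S9. Each alkyne is terminal: C1 bears a hydrogen, and C6 bears the methylene carbon. The changed group is attached to that methylene carbon and stands on no reacting atom, with one carbon between it and C6.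

Two bonds form in both reactions: C3-C6 and S9-C1. No bond breaks as drawn. C3-N8 and C6-C1 are triple bonds in the reactants and ring bonds in the products. Each product is an isothiazole, a five-membered ring of one nitrogen, one sulfur and three carbons. The phenyl ring stays on C3, C1 keeps its hydrogen, and C6 keeps the methylene carbon with the changed group.

The level B3LYP-D3(BJ)/def2-SVP and the gas phase apply to every barrier here; both kinds of energy rest on the geometries computed at B3LYP-D3(BJ)/def2-SVP, and the harmonic frequencies are computed there too; no lower barrier is named where the two lie within 1.0 kcal/mol; a barrier means, for both members, the height above the separated molecules; a free energy here means 298.15 K and an ideal gas at 1 atm for every molecule; two freely moving molecules have become one body at the saddle point, which trades translation and rotation for vibration, and the free energy counts this trade where the electronic energy does not.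

In electronic energy, the 2-pyridyl member has a barrier of 5.2 kcal/mol and the (methoxycarbonyl)methyl member one of 7.3 kcal/mol; the 2-pyridyl member's is the lower by 2.1 kcal/mol.

The 2-pyridyl member comes to a barrier of 19.3 kcal/mol in free energy, the (methoxycarbonyl)methyl member to one of 21.6 kcal/mol; the gap is 2.3 kcal/mol, and the lower barrier is the 2-pyridyl member's.

Between electronic energy and free energy the two barriers move by +14.1 kcal/mol (the 2-pyridyl member) and +14.3 kcal/mol (the (methoxycarbonyl)methyl member); taken as the (methoxycarbonyl)methyl member's barrier less the 2-pyridyl member's, the gap is +2.1 kcal/mol in electronic energy and +2.3 kcal/mol in free energy, a move of 0.2 kcal/mol.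

Over 343 counted pairs, made of 273 reactions of this class, the same change of the kind of energy moves a barrier by 11.8 kcal/mol in the median and a pair's gap by 0.4 kcal/mol, sizes without sign; eight of ten gaps move by 1.0 kcal/mol or less; 116 of the pairs have a gap that is called in electronic energy: in free energy the order is kept in 84 of these, turned round in none and too close to call in 32; this pair is among those counted.

As for a further pair of this class, the gap in electronic energy carries over to free energy as it is, within 1.0 kcal/mol in eight cases of ten; the barriers themselves move at least twice as far: 11.8 kcal/mol in the median against 0.4 kcal/mol; these numbers leave aside how near the harmonic treatment comes to the truth.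

This pair's own move of the gap, 0.2 kcal/mol, lies within the 1.0 kcal/mol that covers eight cases of ten; the 2-pyridyl member has the lower barrier in electronic energy and in free energy alike: the order holds.

How often such an estimate holds was counted on some computed cases of the class; for further cases it may hold less often.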